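Let us begin with what the forecaster had on its desk: the structures, the bond that changes, the level, the medium and the question. What it lacked was every number of the calculation, so its reasoning has to run from the drawing alone. We put that drawing on the board: `O=C(c1cnc[c:6]([N:1]=[N+:3]=[N-:4])[n:2]1)C(F)(F)F>>O=C(c1cnc[c:6]2[n:1][n:3][n:4][n:2]12)C(F)(F)F`. As drawn, from left to right, this step is an azide-tetrazole ring closure.

Let us read it atom by atom. C6 is a ring carbon and carries the chain N1, N3, N4, with N1 attached to C6 and N4 at the far end. N2 is the ring nitrogen next to C6. On its other side N2 has the ring carbon that bears the trifluoroacetyl group. The new bond is N2-N4, drawn between the ring nitrogen and the end of the chain. The drawn product has a five-membered ring fused to the six-membered ring.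

The forecaster reasoned that the price of this closure would lie in bending the azide chain. It thought the six-membered ring would also give up something on becoming part of a bicyclic system. The forecaster argued that the trifluoroacetyl group would pull electron density from the ring. It inferred that the lone pair on N2 would be less available, and that the barrier should go up as a result. The forecaster concluded that these costs would fix the height of the barrier. It reasoned that the same group would make the fused product less favoured, so the transition state should not be pushed early. It pictured the new bond at the transition state as partway between a nonbonded contact and the final single bond. The forecaster concluded that the transition state would be central.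

Now we turn to the calculation. The level is ωB97X-D/def2-TZVP//B3LYP-D3(BJ)/def2-SVP in the gas phase, the energies are given in electronic energy and a barrier is counted from the minimum at the reactant end of the path, unless something else is named. Between the two minima we find a saddle point with a single imaginary frequency of 336i cm-1, and the path runs in one stage. How high is that saddle point? The azide has to pass a barrier that comes to 25.5 kcal/mol above the minimum at the reactant end of the path, in electronic energy at ωB97X-D/def2-TZVP//B3LYP-D3(BJ)/def2-SVP in the gas phase. The blind forecast of 23.0 kcal/mol for the barrier in electronic energy above the minimum at the reactant end of the path at ωB97X-D/def2-TZVP//B3LYP-D3(BJ)/def2-SVP in the gas phase came out 2.5 kcal/mol too low. Beside the climb we write a reaction energy of 5.6 kcal/mol between the minima at the two ends of the path, in electronic energy at ωB97X-D/def2-TZVP//B3LYP-D3(BJ)/def2-SVP in the gas phase.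

The new bond comes next on the board. The optimised structure has N2-N4 measuring 1.87 Å at the transition state. The forecast of 1.95 Å for N2-N4 came out 0.08 Å too long, which counts as a hit. Then comes N2-N4 measuring 1.34 Å at the product end of the path.

We can now look at the electrons. By bond order is meant the Wiberg bond order in the IAO basis, by charge the IAO charge, at B3LYP-D3(BJ)/def2-SVP. At the ring nitrogen the calculation has N2 with a charge of -0.28 e at the reactant end of the path and N2 with a charge of -0.14 e at the transition state. At the terminal nitrogen of the chain we read N4 with a charge of -0.10 e at the reactant end of the path and N4 with a charge of -0.05 e at the transition state.

How far have the bonds come? Along the chain and across the gap we find an N2-N4 bond order of 0.55, a C6-N1 bond order of 1.26 and an N3-N4 bond order of 2.04. N2-N4 has made 44% of its change in bond order. The blind forecast that the transition state would be central holds: the saddle point is central.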